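`CO[C:9](=[O:1])[N-:7][N+:2]#[C:6]c1ccc(C(C)=O)cc1>>CO[c:9]1[o:1][c:6](-c2ccc(C(C)=O)cc2)[n:2][n:7]1`

`CO[C:9](=[O:1])[N-:7][N+:2]#[C:6]c1ccc(C(F)(F)F)cc1>>CO[c:9]1[o:1][c:6](-c2ccc(C(F)(F)F)cc2)[n:2][n:7]1`

The pair shown is made of two reactions of a single class: from left to right as drawn, a ring closure of an N-acyl nitrile imine to a 1,3,4-oxadiazole each time.

The 4-acetylphenyl member carries an acetyl group on its benzene ring where the 4-(trifluoromethyl)phenyl member carries a trifluoromethyl group, and that is the one change between the two. On the left-hand side of each reaction stands an open chain. The carbonyl carbon C9 bears a methoxy group and the carbonyl oxygen O1, C9 is joined to N7, N7 to N2, and N2 to C6 by a triple bond, with the aryl ring on C6. The chain has a formal minus charge on N7 and a formal plus charge on N2. On the right-hand side stands a five-membered ring of C9, O1, C6, N2 and N7, and both formal charges are gone. In both members the new bond is C6-O1, which closes the ring. No atom leaves, and no pair of bonded atoms comes apart. With its double bonds drawn in place, the ring also shows these changes: C9-O1 drops to a single bond, N7-C9 rises to a double bond, and C6-N2 goes from a triple bond to a double bond. The changed group sits further off on both sides. It stands at the para position of the benzene ring, opposite the ring carbon bonded to C6, and is attached to none of the atoms whose bonds change.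

At neither level is a structure relaxed again: reactants and products stand as optimised at B3LYP-D3(BJ)/def2-SVP; reaction energies are ranked with their signs, the more negative being the lower, and not ranked at 1.0 kcal/mol or less apart; gas phase and electronic energy are common to the four reaction energies; for both members the reaction energy is taken between the reactant and the product, each at its lowest located minimum, right-hand side less left-hand side.

At M06-2X/def2-TZVP, -27.9 kcal/mol is computed as the reaction energy of the 4-acetylphenyl member, -31.5 kcal/mol as that of the 4-(trifluoromethyl)phenyl member; the two differ by 3.6 kcal/mol, with the 4-(trifluoromethyl)phenyl member the lower.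

At ωB97M-V/def2-TZVP the reaction energy of the 4-acetylphenyl member is -31.2 kcal/mol and that of the 4-(trifluoromethyl)phenyl member -34.9 kcal/mol; the difference comes to 3.7 kcal/mol, and the lower value belongs to the 4-(trifluoromethyl)phenyl member.

Subtracting the 4-acetylphenyl member's reaction energy from the 4-(trifluoromethyl)phenyl member's gives the energy of a formal exchange: the 4-(trifluoromethyl)phenyl member's reaction forwards, the 4-acetylphenyl member's backwards.

Between M06-2X/def2-TZVP and ωB97M-V/def2-TZVP the shifts in reaction energy are -3.3 kcal/mol for the 4-acetylphenyl member, -3.4 kcal/mol for the 4-(trifluoromethyl)phenyl member; the difference reads -3.6 kcal/mol at M06-2X/def2-TZVP and -3.7 kcal/mol at ωB97M-V/def2-TZVP and so changes by 0.1 kcal/mol.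

The count for this class covers 56 pairs built from 53 reactions: the median sizes are 3.4 kcal/mol for the shift of a reaction energy and 0.1 kcal/mol for the change of a difference; in eight pairs out of ten the change stays at 0.3 kcal/mol or less; for the 33 pairs that can be ranked at M06-2X/def2-TZVP, the ranking at ωB97M-V/def2-TZVP is the same in 33, reversed in none and too close to call in none; this pair is part of that count.

Looking ahead to the next pair of this class, carry the difference at M06-2X/def2-TZVP over unchanged; eight times out of ten the difference at ωB97M-V/def2-TZVP lies within 0.3 kcal/mol of that; the ranking is kept in 33 of 33 ranked pairs; one reaction energy alone shifts by 3.4 kcal/mol in the median, at least double the 0.1 kcal/mol of a difference; agreement between the two settings is counted; the accuracy of either level is a separate matter.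

In this pair the difference changes by 0.1 kcal/mol, within the rule's 0.3 kcal/mol; and the 4-(trifluoromethyl)phenyl member keeps the lower reaction energy from M06-2X/def2-TZVP to ωB97M-V/def2-TZVP.

How often such an estimate holds was counted on some computed cases of the class; for further cases it may hold less often.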